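Here is my molecule: `c1c(C)[c:3]([NH:5][C:2](=[O:4])COc2cc(C)nc3ccc(cc32)OC)[c:6](C)cn1`. I start at the methoxy group on the benzene half of a quinoline. I cross to the other half. It carries a methyl group and an ether oxygen. The oxygen leads to a methylene, and the methylene leads to C2. C2 holds O4 and meets N5. N5 holds H5 and C3. C3 sits in a pyridine ring, with methyl groups on C6 and on the other carbon beside C3. My moving part is C2-N5. No bond forms or breaks: this is a rotation around the carbon-nitrogen bond of an N-aryl amide. C3 and H5 trade places: C3 is on the side of O4 in the starting form, H5 in the final form. OrbMol v2 (a neural network potential) yielded both energies and geometries.

The forecaster saw the drawing, the kind of step and a note on the starting form, and no number. It took C2-N5 for the partial double bond of a secondary amide, and judged that the barrier came mainly from losing the donation of the nitrogen lone pair into the carbonyl at the perpendicular geometry. It also gave H5 a weak contact with the ether oxygen in the starting form, and losing that contact added a little to the climb. The methyl groups, it reasoned, held the pyridine ring roughly perpendicular to the amide plane, which left the ring a poor rival for the lone pair in the starting form. Yet that electron-poor ring, with its nitrogen para to the attachment point, accepted the lone pair better at the top of the barrier, and this brought the barrier below that of a simple alkyl amide. The oxygen on the methylene pushed slightly the other way. It placed the final form somewhat above the starting form, and it pictured the nitrogen turning pyramidal as C2-N5 stretched.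

Now the calculation. OrbMol v2 mimics ωB97M-V in def2-TZVPD. I take the energies. The zero is the first minimum, with gas-phase electronic energy, unless noted. I read a climb of 14.5 kcal/mol in electronic energy to the saddle point and a barrier of 14.9 kcal/mol in free energy (298 K, one atmosphere, low modes after Grimme). One starting conformer underlies the barrier. On the barrier in electronic energy the forecaster named 18.0 kcal/mol, which is 3.5 kcal/mol too high. Only one of the two ways over the top was computed. The end minus the start is 0.7 kcal/mol in electronic energy, too little to call one the lower. In free energy at 298 K, end minus start is 1.2 kcal/mol.

I turn to the shape. The torsion angle O4-C2-N5-H5 is about -165° in the starting form, 60° at the top of the barrier and about -10° in the final form. The torsion O4-C2-N5-C3 reads -59° at the top of the barrier, against about -5° in the starting form and about -160° in the final form. At the top of the barrier C3 and H5 straddle the carbonyl plane and lean toward O4. N5-C3 turns as well on the way. In the starting form the tilt about N5-C3, counted from flat, is about 60°, at the top of the barrier about 85°, in the final form about 75°. The total of the bond angles around N5 reads about 330° at the top of the barrier, against 357° in the starting form and 354° in the final form. C2-O4 comes to 1.20 Å at the top of the barrier, against 1.21 Å in the starting form and 1.21 Å in the final form. C2-N5 is 1.37 Å in the starting form, 1.46 Å at the top of the barrier and 1.38 Å in the final form. The forecast of 1.43 Å for the axis at the saddle point came out 0.03 Å too short.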